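`c1ccc(-[c:5]2nc[cH:3][n:7][n:9]2)nc1.CCO[C:4]#[CH:8]`

Let's start with what you can see in the two molecules. One is a six-membered ring with three nitrogens, and a pyridine ring hangs on it. Which atoms carry what? That pyridine ring sits on C5, and N9 is a neighbour of C5. C3 carries a hydrogen and has N7 beside it, and N7 and N9 are bonded to each other. The other molecule is an alkyne: C4 carries an ethoxy group and C8 carries a hydrogen.

Here is the step as drawn: `c1ccc(-[c:5]2nc[cH:3][n:7][n:9]2)nc1.CCO[C:4]#[CH:8]>>CCO[c:4]1[c:5](-c2ccccn2)nc[cH:3][cH:8]1.[N:7]#[N:9]`. Read the labels: C5-C4 and C3-C8 form, C5-N9 and N7-C3 break. N7 and N9 leave as dinitrogen, and a new pyridine ring closes with the ethoxy group on C4. As drawn, from left to right, this step is a Diels-Alder reaction of a triazine or pyridazine with an alkyne in which dinitrogen leaves in the same kinetic step. From the saddle point the path followed at this level leads down to the aromatic ring and dinitrogen and passes the bicyclic adduct's geometry without stopping at a minimum.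

So how high is the barrier of this step? From which zero do you count it, and at which level of theory? Let's fix a convention. Unless something else is named, barriers are counted from the separated molecules and given in electronic energy, in the gas phase, at ωB97M-V/def2-TZVP//B3LYP-D3(BJ)/def2-SVP. The calculation gives a barrier of 22.8 kcal/mol above the separated molecules, in electronic energy at ωB97M-V/def2-TZVP//B3LYP-D3(BJ)/def2-SVP in the gas phase.

Now change the starting point; the saddle point itself stays where it is. Take the complex as your zero, and you face a barrier of 29.1 kcal/mol above the complex of the two partners, in electronic energy at ωB97M-V/def2-TZVP//B3LYP-D3(BJ)/def2-SVP in the gas phase. How far apart do the two zeros lie? Counted from the complex of the two partners the barrier in electronic energy at B3LYP-D3(BJ)/def2-SVP in the gas phase is 8.9 kcal/mol higher than counted from the separated molecules. The depth of the complex is no sharp number here: in a double-zeta basis close partners borrow each other's basis functions, and that lowers both the complex and the transition state by a few kcal/mol against the separated molecules.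

Now hold the structures fixed and change only the method. What do you get? Level after level on the same structures (the saddle point and the minima on both sides, from B3LYP-D3(BJ)/def2-SVP), the barrier in electronic energy above the separated molecules in the gas phase reads 15.4 kcal/mol at B3LYP-D3(BJ)/def2-SVP, 14.3 kcal/mol at B3LYP-D3(BJ)/6-31G(d), 21.9 kcal/mol at ωB97X-D/6-311+G(d,p) and 22.8 kcal/mol at ωB97M-V/def2-TZVP. What does each change amount to? Going from B3LYP-D3(BJ)/def2-SVP to B3LYP-D3(BJ)/6-31G(d)//B3LYP-D3(BJ)/def2-SVP, in electronic energy in the gas phase, lowers the barrier, counted from the separated molecules, by 1.1 kcal/mol. In the other direction, going from B3LYP-D3(BJ)/def2-SVP to ωB97X-D/6-311+G(d,p)//B3LYP-D3(BJ)/def2-SVP, in electronic energy in the gas phase, raises the barrier, counted from the separated molecules, by 6.5 kcal/mol.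

And the medium? In the calculation, the barrier, counted from the separated molecules, rises by 1.4 kcal/mol on the way from the gas phase into a conductor-like polarizable continuum model of acetonitrile, at B3LYP-D3(BJ)/def2-SVP, in electronic energy. Next, the barrier, counted from the separated molecules, rises by 1.5 kcal/mol on the way from the gas phase into the SMD (solvation model based on density) continuum model of acetonitrile, at B3LYP-D3(BJ)/def2-SVP, in electronic energy. Finally, the barrier, counted from the separated molecules, rises by 1.5 kcal/mol on the way from the gas phase into the SMD (solvation model based on density) continuum model of toluene, at B3LYP-D3(BJ)/def2-SVP, in electronic energy.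

Where does all this lead? The path shows a -98.8 kcal/mol reaction energy between the minima at the two ends of the path, in electronic energy at B3LYP-D3(BJ)/def2-SVP in the gas phase. The step has a -102.4 kcal/mol reaction energy between the minima at the two ends of the path, in electronic energy at ωB97M-V/def2-TZVP//B3LYP-D3(BJ)/def2-SVP in the gas phase.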